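Let us look first at what sits on the atoms that will react. On the board we have the diene `CO/[CH:5]=[CH:8]/[CH:2]=[CH2:3]` and the aldehyde `c1cc(C[CH:6]=[O:9])ccn1`. The methoxy group stands on C5, one end of the diene, and C5 is double-bonded to C8. C8 is joined to C2, and C2 is double-bonded to C3, a methylene end. On the other partner, C6 is the carbonyl carbon, O9 is its oxygen, and C6 carries a methylene group that leads to a pyridine ring.

We can join these two molecules in two ways, and either way the reacting atoms form a ring of six atoms. In the ortho connection C5-C6 and C3-O9 form, giving `CO[C@H:5]1[CH:8]=[CH:2][CH2:3][O:9][C@H:6]1Cc1ccncc1` on the endo ortho path and `CO[C@H:5]1[CH:8]=[CH:2][CH2:3][O:9][C@@H:6]1Cc1ccncc1` on the exo ortho path. In the meta connection C3-C6 and C5-O9 form, giving `CO[C@H:5]1[CH:8]=[CH:2][CH2:3][C@H:6](Cc2ccncc2)[O:9]1` on the exo meta path and `CO[C@@H:5]1[CH:8]=[CH:2][CH2:3][C@H:6](Cc2ccncc2)[O:9]1` on the endo meta path. In all four, C6-O9, C5-C8 and C2-C3 each drop to a single bond, and C8-C2 rises to a double bond. Within each connection the bonds are alike, and the names endo and exo tell the two paths apart.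

The forecaster reasoned that the methoxy group would concentrate nucleophilic character at the remote terminus C3 and leave C5 best able to carry positive charge. The forecaster judged that C6 would be the electrophilic end of the carbonyl group and O9 its nucleophilic end. The forecaster thought that the two meta paths would lie well below the ortho pair. An ortho path should fight the charge distribution and set the methoxy group next to the pyridylmethyl group. Within the meta pair the forecaster expected that the endo path would be slightly easier than the exo path, through a compact geometry with a modest contact to the diene. Within the ortho pair the forecaster judged that the exo path would be the easier one, since the endo path should force the pyridylmethyl group over the diene beside the methoxy carbon.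

What follows is electronic energy at ωB97M-V/def2-TZVP on geometries from B3LYP-D3(BJ)/def2-SVP in the gas phase, with each barrier counted from the separated molecules, wherever nothing else is named. The blind forecast that the barriers would rise in the order the endo meta path, the exo meta path, the exo ortho path and the endo ortho path holds as far as the calculation tells them apart: in rising order of the barrier in electronic energy above the separated molecules at ωB97M-V/def2-TZVP//B3LYP-D3(BJ)/def2-SVP in the gas phase: the exo meta path, 16.2 kcal/mol, and the endo meta path, 16.3 kcal/mol, about the same; the endo ortho path, 26.7 kcal/mol, and the exo ortho path, 27.3 kcal/mol, about the same.

Now we walk each path to its transition state. By bond order is meant the Wiberg bond order in the IAO basis, by charge the IAO charge, at B3LYP-D3(BJ)/def2-SVP. We start from the two new bonds of the ortho connection: C5-C6 has covered 48% of the way to its product bond order at the transition state of the endo ortho path, and C3-O9 has covered 40% of the way to its product bond order. The transition state of the endo ortho path is central. Over on the meta connection, C3-C6 has covered 50% of the way to its product bond order at the transition state of the exo meta path, and C5-O9 has covered 24% of the way to its product bond order. At the transition state of the exo meta path, C3-C6 is further along than C5-O9, and the transition state of the exo meta path is early. Back on the ortho connection, C5-C6 has covered 47% of the way to its product bond order at the transition state of the exo ortho path, and C3-O9 has covered 43% of the way to its product bond order. The transition state of the exo ortho path is central. For the remaining meta geometry, C3-C6 has covered 54% of the way to its product bond order at the transition state of the endo meta path, and C5-O9 has covered 23% of the way to its product bond order. C3-C6 is further along than C5-O9 at the transition state of the endo meta path, and the transition state of the endo meta path is early.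

How do the two meta barriers stand beside each other? The barrier in electronic energy above the separated molecules at ωB97M-V/def2-TZVP//B3LYP-D3(BJ)/def2-SVP in the gas phase of the endo meta path and that of the exo meta path lie 0.1 kcal/mol apart, which counts as about the same. The exo meta path and the endo meta path lie too close to name a winner. Setting a meta path beside an ortho path, the barrier in electronic energy above the separated molecules at ωB97M-V/def2-TZVP//B3LYP-D3(BJ)/def2-SVP in the gas phase of the exo meta path lies 10.5 kcal/mol below that of the endo ortho path.

Now we turn to the charges on the reacting atoms. The two ends of the diene carry a charge of 0.05 e on C5 at the transition state of the endo ortho path and a charge of -0.13 e on C3. For the exo meta geometry these two atoms carry a charge of 0.21 e on C5 at the transition state of the exo meta path and a charge of -0.32 e on C3. Next comes the carbonyl carbon. In rising order of the charge on C6 at the transition state: the exo ortho path, 0.13 e, and the endo ortho path, 0.14 e, about the same; the exo meta path, 0.17 e, and the endo meta path, 0.18 e, about the same. Does the charge on C6 at the transition state go along with the barrier? Among the four paths, in every pair that differs in both, the lower barrier in electronic energy above the separated molecules at ωB97M-V/def2-TZVP//B3LYP-D3(BJ)/def2-SVP in the gas phase goes with the more positive charge on C6 at the transition state. The carbonyl oxygen is the other reacting atom on that partner. In rising order of the charge on O9 at the transition state: the endo meta path, -0.53 e, and the exo meta path, -0.52 e, about the same; the endo ortho path, -0.44 e, and the exo ortho path, -0.43 e, about the same. Does the charge on O9 at the transition state go along with the barrier? Among the four paths, in every pair that differs in both, the lower barrier in electronic energy above the separated molecules at ωB97M-V/def2-TZVP//B3LYP-D3(BJ)/def2-SVP in the gas phase goes with the more negative charge on O9 at the transition state. Now the products. In rising order of the reaction energy in electronic energy between the separate, relaxed molecules of the two sides at ωB97M-V/def2-TZVP//B3LYP-D3(BJ)/def2-SVP in the gas phase: the exo meta path, -34.1 kcal/mol; the endo meta path, -31.3 kcal/mol; the exo ortho path, -24.9 kcal/mol; the endo ortho path, -22.7 kcal/mol. Does the reaction energy go along with the barrier? Among the four paths, in every pair that differs in both, the lower barrier in electronic energy above the separated molecules at ωB97M-V/def2-TZVP//B3LYP-D3(BJ)/def2-SVP in the gas phase goes with the lower reaction energy between the separate, relaxed molecules of the two sides.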